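I start at the reactant end of the path, with the reaction as drawn: `CCC[C:9]1=[CH:6][CH2:1][N:3]1C(C)=O>>CCC/[C:9]([CH:6]=[CH2:1])=[N:3]\C(C)=O`. As drawn, from left to right, this step is a ring opening of N-acyl-2-azetines to N-acyl-1-azadienes.

I read the left side atom by atom. The ring has four members: N3, C1, C6 and C9. N3 is bonded to C1 and to C9, and it carries the acetyl group. C9 carries the propyl chain. C1 is a methylene carbon, and C6 holds one hydrogen. C9 and C6 share the ring's double bond.

Now I read the right side. The ring is gone. It is an open chain: C1, C6, C9, N3 in a row. The acetyl group stays on N3 and the propyl chain stays on C9. On the left, N3 has three single bonds: to C1, to C9 and to the acetyl carbon. On the right, it has one double bond, to C9, and one single bond, to the acetyl carbon. I count the double bonds along the four atoms. The left side has one. The right side has two.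

I write down the changes bond by bond. N3-C1 breaks. N3-C9 rises to a double bond. C9-C6 drops to a single bond. C6-C1 rises to a double bond. That settles what must change. It leaves open what the path does.

I fix my terms now. Here the level is B3LYP-D3(BJ)/def2-SVP in the gas phase, energies are told in electronic energy and a barrier is measured from the minimum at the reactant end of the path, save where something else is named. Bond orders are Wiberg bond orders in the IAO basis. The path runs in one stage.

I take the path from the left side to the right side, one point at a time. I turn to N3-C1, the bond that breaks. The point at 4% of the stretch of the path in which the bonds change has an electronic energy at B3LYP-D3(BJ)/def2-SVP in the gas phase of 11.3 kcal/mol above the minimum at the reactant end of the path, with 1.64 Å for N3-C1 (bond order 0.91).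

Now I commit to the ceiling of the climb. How high is the barrier? The calculation gives a 35.3 kcal/mol barrier in electronic energy above the minimum at the reactant end of the path at B3LYP-D3(BJ)/def2-SVP in the gas phase. Beside it stands a 37.5 kcal/mol barrier in electronic energy above the minimum at the reactant end of the path at ωB97M-V/def2-TZVP//B3LYP-D3(BJ)/def2-SVP in the gas phase.

Next comes the place of that summit. Where does the transition state lie? The transition state is reached at 57% of the stretch of the path in which the bonds change. How far has the bond change come at that place? Judged by how far the bond change has come at the transition state, 48% (under 40% early, over 60% late), the transition state is central; the per cent of the stretch says where it lies on the way, which is another measure.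

I look again at N3-C1 there. The point at 57% of the stretch of the path in which the bonds change has an electronic energy at B3LYP-D3(BJ)/def2-SVP in the gas phase of 35.3 kcal/mol above the minimum at the reactant end of the path, with 2.06 Å for N3-C1 (bond order 0.55). At 57% of that stretch the path is not yet at its end: the energy there lies 43.3 kcal/mol above the minimum at the product end of the path. The whole step carries a -8.0 kcal/mol reaction energy in electronic energy between the minima at the two ends of the path at B3LYP-D3(BJ)/def2-SVP in the gas phase.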